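Let us put on the board what the forecaster could see, and what not. It had the two drawn molecules, the drawn product, the list of bonds that change, and the method it was asked about. It had no energy, no length and no bond order from the calculation.

The reaction is `N[CH:4]=[O:3].C[CH:8]1[CH:2]=[CH:6]1>>C/[CH:8]=[CH:6]\[CH:2]1[O:3][CH:4]1N`. To fix the names, partner A is `N[CH:4]=[O:3]`, which bears O3 and C4, and partner B is `C[CH:8]1[CH:2]=[CH:6]1`, which bears C2, C6 and C8. Partner B is a three-membered carbon ring made of C2, C6 and C8, with a methyl group on C8. Partner A carries an amino group on C4. In the product C2 sits in a new three-membered ring with O3 and C4, and the rest of the old ring has become an open chain. Reading the drawings, C4-C2 forms, C2-O3 forms, and C2-C8 breaks.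

Now the reasoning from the structures alone. The forecaster pictured C2 as a carbene-like centre set free by the opening of the ring, and it thought that both ends of the carbonyl group would close onto that centre. The forecaster reasoned that the amino group on C4 gives electron density into the carbonyl group, so the carbonyl carbon should be a poor partner for C2. It reasoned that the oxygen would become the keener nucleophile for the same cause. The oxygen contact to C2 was therefore expected to be tighter at the saddle point than the carbon contact. The forecaster judged the opening of the ring to be intrinsically costly, and it judged the amide carbonyl group to be a reluctant partner for closing an oxirane. The barrier should on both counts be a demanding one. The forecaster argued that a rearrangement of this kind would have a product-like saddle point, so the transition state should be late.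

We turn to the calculation, and we start with geometry. How close has the carbonyl carbon come to C2? The optimised saddle point has C4-C2 measuring 1.75 Å at the transition state, against C4-C2 measuring 1.49 Å at the product end of the path. On that distance, the blind forecast of 2.15 Å for C4-C2 at the transition state came out 0.40 Å too long. Next is the oxygen contact. Here we find C2-O3 measuring 1.43 Å, and the path ends with C2-O3 measuring 1.45 Å at the product end of the path. The blind forecast of 2.00 Å for C2-O3 at the transition state came out 0.57 Å too long. The ring bond that has to go shows up as C2-C8 measuring 1.74 Å, having started as C2-C8 measuring 1.51 Å at the reactant end of the path.

Lengths are one ruler, and bond orders are another. A word on definitions: the bond orders are of Wiberg's kind, in the IAO basis, at B3LYP-D3(BJ)/def2-SVP. By this ruler C2-O3 has covered 99% of the way to its product bond order at the transition state, while C4-C2 has covered 55% of the way to its product bond order. For the ring bond, C2-C8 has covered 45% of the way to its product bond order. Over the set, the three forming and breaking bonds have made 66% of their change in bond order on average. As to where the saddle point lies along the way, the blind forecast that the transition state would be late holds: the saddle point is late.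

What does it cost to get there? Before any energy goes on the board we fix the convention: barriers are counted from the separated molecules; unless something else is named they are given in electronic energy, in the gas phase, at ωB97M-V/def2-TZVP//B3LYP-D3(BJ)/def2-SVP. We can split the climb between the two molecules. For the split, the 25.2 kcal/mol of electronic energy to distort partner A, the 78.1 kcal/mol of electronic energy to distort partner B and the electronic interaction energy of -38.9 kcal/mol between them add up to the barrier of 64.4 kcal/mol in electronic energy above the separated molecules at B3LYP-D3(BJ)/def2-SVP in the gas phase. Between the two molecules, the electronic distortion energy of partner A at B3LYP-D3(BJ)/def2-SVP in the gas phase, 25.2 kcal/mol, is smaller than that of partner B, 78.1 kcal/mol.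

That leaves the height itself, and we want it at the method the question was put for. The single point on the same structures gives a barrier in electronic energy above the separated molecules at M06-2X/def2-TZVP//B3LYP-D3(BJ)/def2-SVP in the gas phase that comes to 64.5 kcal/mol. Beside it stands a barrier in electronic energy above the separated molecules at ωB97M-V/def2-TZVP//B3LYP-D3(BJ)/def2-SVP in the gas phase that comes to 65.8 kcal/mol. For this height, the blind forecast of 42.0 kcal/mol for the barrier in electronic energy above the separated molecules at ωB97M-V/def2-TZVP//B3LYP-D3(BJ)/def2-SVP in the gas phase came out 23.8 kcal/mol too low.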